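The structures in `O=C1CC[N+:8](=[CH2:5])[N-:1]1.O=[N+]([O-])[CH:7]=[CH2:3]>>O=C1CC[N:8]2[CH2:5][C@@H:7]([N+](=O)[O-])[CH2:3][N:1]12` carry their functional groups right at the reacting atoms. The cyclic partner is a five-membered ring that holds two adjacent nitrogen atoms, a carbonyl group and two methylene groups. Of the two nitrogens, N1 carries the formal negative charge and is bonded to the carbonyl carbon. N8 carries the formal positive charge and holds C5, an exocyclic methylene end, by a double bond. The other partner is a two-carbon alkene: C7 bears the nitro group and one hydrogen, while C3 is its unsubstituted methylene end. As drawn, from left to right, this step is a 1,3-dipolar cycloaddition of an azomethine imine to an alkene. The middle atom of the dipole is N8, and its two termini are C5 and N1.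

The drawn product has two five-membered rings that share the two nitrogen atoms. Two new bonds form, C5-C7 and N1-C3. C5-N8 drops to a single bond. C7-C3 drops to a single bond. The nitro-bearing carbon C7 is thus joined to the methylene carbon C5, and C3 is joined to N1, the nitrogen beside the carbonyl group. Both nitrogens are neutral as drawn in the product, and the nitro group keeps its own formal charges. The transition state of this step has the endo shape.

The bond orders are of Wiberg's kind, in the IAO basis. Where does the transition state lie? The transition state is reached at 46% of the stretch of the path in which the bonds change. Unless something else is named, an energy here is an electronic energy at B3LYP-D3(BJ)/def2-SVP in the gas phase and a barrier is counted from the complex of the two partners. How high is the transition state? The calculation gives a barrier of 8.2 kcal/mol at B3LYP-D3(BJ)/def2-SVP in the gas phase, in electronic energy, above the complex of the two partners. On the same geometries, a second method gives a barrier of 10.3 kcal/mol at ωB97M-V/def2-TZVP//B3LYP-D3(BJ)/def2-SVP in the gas phase, in electronic energy, above the complex of the two partners. Which of the two new bonds has come further at this saddle point? At the transition state, C5-C7 is less advanced than N1-C3. Is the transition state early or late? Early or late is judged here by the bond orders: on average the two forming bonds have come 36% of their way at the transition state (early under 40%, late over 60%), which makes it early; the place on the way, in per cent of the stretch, is a second measure.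

The bonds to read along the path are N1-C3 and C5-C7. Once 49% of the stretch of the path in which the bonds change lies behind, the electronic energy at B3LYP-D3(BJ)/def2-SVP in the gas phase has come to 8.1 kcal/mol above the complex of the two partners; C5-C7 measures 2.43 Å (bond order 0.26), N1-C3 measures 1.84 Å (0.58). Do N1-C3 and C5-C7 change together or one after the other? Along the path N1-C3 changes before C5-C7. Along the path the bonds change in one stage. N1-C3 is half changed at 46% of the stretch of the path in which the bonds change; C5-C7 is half changed at 67% of that stretch.

The atoms to watch at the next point are C5 and C7, with N1 and C3 beside them. Once 98% of the stretch of the path in which the bonds change lies behind, the electronic energy at B3LYP-D3(BJ)/def2-SVP in the gas phase has come to 24.2 kcal/mol below the complex of the two partners; C5-C7 measures 1.62 Å (bond order 0.92), N1-C3 measures 1.49 Å (0.95). From the point at 98% of that stretch the energy has 7.8 kcal/mol yet to fall to the minimum at the product end of the path. The step as a whole has a reaction energy of -32.0 kcal/mol at B3LYP-D3(BJ)/def2-SVP in the gas phase, in electronic energy, between the minima at the two ends of the path.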